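The bonds to be made and broken go by the atom labels of this drawing: `C[N+:7](C)([O-:4])[CH2:5][CH2:1]CCl>>C[N:7](C)[OH:4].ClC[CH:1]=[CH2:5]`. The step drawn here, read from left to right, is a Cope elimination. H1 passes from C1 to O4: H1-O4 forms and H1-C1 breaks. C5-N7 breaks as well, and C1-C5 rises to a double bond. The starting molecule is an amine oxide, `C[N+:7](C)([O-:4])[CH2:5][CH2:1]CCl`. N7 carries a formal positive charge and holds two methyl groups, C5 and O4, and O4 carries a formal negative charge. C5 is a methylene carbon joined to C1. C1 is a methylene carbon that holds H1, a second hydrogen and a chloromethyl group. Two neutral molecules come out: the hydroxylamine `C[N:7](C)[OH:4]`, with the former H1 on O4, and allyl chloride, `[CH2:5]=[CH:1]CCl`, with the chloromethyl group on C1. All barriers rest on electronic energies from B3LYP-D3(BJ)/def2-SVP; every barrier is taken from the reactant at its lowest located minimum; a solvent model enters by single points alone, on the geometries optimised in the gas phase. This step's barrier stands at 19.0 kcal/mol in the gas phase and at 20.4 kcal/mol in a conductor-like polarizable continuum model of toluene; the shift with the change of medium is +1.4 kcal/mol. Looking at all 73 counted steps of this class, the shift of the barrier has +2.4 kcal/mol as its median and +1.4 kcal/mol to +3.0 kcal/mol as the span of eight in ten; this step belongs to those counted and lies at the lower edge of that span. For a further step that belongs to this class, the estimate of the barrier in the conductor-like model of toluene is the value in the gas phase plus 2.4 kcal/mol, plus or minus 1.0 kcal/mol, the farthest that the span runs from its median; what the margin covers is the shift's spread among the counted steps, not a model's error. Carried out on this step, the rule gives 19.0 kcal/mol plus 2.4 kcal/mol, that is 21.4 kcal/mol; the calculation in the conductor-like model of toluene gives 20.4 kcal/mol, and that leaves 1.0 kcal/mol, inside the margin; without the 2.4 kcal/mol of the rule the gap is 1.4 kcal/mol.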